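Start with the groups on and next to the reacting atoms, which you can read straight off the drawing of this reaction: `FC(F)(F)[C:2]#[N+:5][O-:1].FC(F)[C:4](C(F)(F)F)=[O:8]>>FC(F)[C@@:4]1(C(F)(F)F)[O:1][N:5]=[C:2](C(F)(F)F)[O:8]1`. The step drawn here, read from left to right, is a 1,3-dipolar cycloaddition of a nitrile oxide to a carbonyl group.

Take the left-hand molecule, `FC(F)(F)[C:2]#[N+:5][O-:1]`. What sits on its carbon? C2 carries a trifluoromethyl group and has a triple bond to N5. N5 bears a formal positive charge and is bonded to O1, which bears a formal negative charge. You have a chain of three reacting atoms, C2, N5 and O1, with the trifluoromethyl group at the carbon end and a terminal oxygen at the other.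

Now the partner, `FC(F)[C:4](C(F)(F)F)=[O:8]`. This is a ketone: C4 is double-bonded to O8, and its two remaining places are taken by a trifluoromethyl group and a difluoromethyl group. The difluoromethyl carbon bears one hydrogen. And the reacting atoms themselves? None of the five labelled atoms bears a hydrogen.

Which atoms join? Read the labels across the arrow. O8 of the ketone is bonded to C2 on the right-hand side, so C2-O8 forms. O1 is bonded to C4 there, so O1-C4 forms. Each carbon thus takes up the oxygen of the other molecule. In the same step, C2-N5 goes from a triple bond to a double bond, and O8-C4 drops to a single bond.

What do you get? A neutral ring of five atoms, with both formal charges gone. In it, C2 bears its trifluoromethyl group, and C4 bears O1, O8 and its two fluorinated groups, in the configuration drawn.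

B3LYP-D3(BJ)/def2-SVP for energies, geometries and harmonic frequencies alike, ideal gases at 298.15 K and 1 atm each; in this class two molecules meet at the saddle point, and barriers count from the separated molecules. The Gibbs free energy of activation is the electronic barrier plus the changes in zero-point energy and thermal enthalpy, plus the entropy term, which is minus the temperature times the change in entropy. In electronic energy 6.6 kcal/mol, in free energy 20.5 kcal/mol: this reaction's correction comes to +13.9 kcal/mol. Two molecules become one unit at the saddle point, so free motion turns into vibration: the entropy term alone comes to +13.6 kcal/mol. Over 47 counted reactions of the class: a median of +13.7 kcal/mol, +12.7 kcal/mol to +14.8 kcal/mol for four in five; here it lies inside that range. Among these reactions a correction of +13.7 kcal/mol brought the electronic barrier to the one in free energy, within a margin of 1.1 kcal/mol, in at least four cases in five. 6.6 kcal/mol plus 13.7 kcal/mol makes 20.3 kcal/mol; computed: 20.5 kcal/mol; the gap, 0.2 kcal/mol, lies inside the margin.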